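`C/[N+:7]([CH2-:1])=[CH:6]/C.Cl[C:2]#[CH:4]`

What happens to this ring closure when the methyl group on C6 is replaced by an acetyl group?

Let's take it slowly, and start with what the drawings show. The methyl member is `C/[N+:7]([CH2-:1])=[CH:6]/C.Cl[C:2]#[CH:4]>>C[N:7]1[CH2:1][CH:4]=[C:2](Cl)[C@@H:6]1C`. The acetyl member starts from `[CH2-:1]/[N+:7](C)=[CH:6]\[C:10](C)=[O:3]`, and its partner is the same alkyne, `[CH:4]#[C:2]Cl`. In both members, C1 is a methylene end on N7, and C6 is joined to N7 by a double bond. Two bonds form, C6-C2 and C1-C4, and the chlorine stays on C2. The varied group stands on C6 itself, an atom that gains a bond. In the acetyl member that group is attached through C10, which carries the oxygen O3. Everything else in the two drawings is alike.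

Now, here is what a forecaster would say from these drawings alone. The forecaster pictured the ylide as the partner that would push charge from its end carbons into the alkyne. It reasoned that a methyl group on C6 would do little to this ylide. The forecaster expected the acetyl group to draw the charge of that end into its carbonyl. The forecaster argued that this would stabilise the separated ylide and lower its filled frontier orbital, and that both effects would raise the barrier. The forecaster concluded that the methyl member would have the lower barrier, and it guessed a size for the gap.

For the energies, the level is ωB97M-V/def2-TZVP//B3LYP-D3(BJ)/def2-SVP in the gas phase, the energies are given in electronic energy and a barrier is counted from the separated molecules, unless something else is named. On the order of the two members, the blind forecast that the methyl member would have the lower barrier holds: the barrier in electronic energy above the separated molecules at ωB97M-V/def2-TZVP//B3LYP-D3(BJ)/def2-SVP in the gas phase for the methyl member, 0.5 kcal/mol, is lower than that for the acetyl member, 5.7 kcal/mol. The blind forecast of 3.0 kcal/mol for the gap by which the methyl member would lie below the other, both barriers taken in electronic energy above the separated molecules at ωB97M-V/def2-TZVP//B3LYP-D3(BJ)/def2-SVP in the gas phase, came out 2.2 kcal/mol too small. For the change of group itself, the barrier in electronic energy above the separated molecules at ωB97M-V/def2-TZVP//B3LYP-D3(BJ)/def2-SVP in the gas phase of the methyl member lies 5.2 kcal/mol below that of the acetyl member.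

Next, let's look inside the two transition states. The bond orders are of Wiberg's kind, in the IAO basis, at B3LYP-D3(BJ)/def2-SVP. The transition state is early in both members. In the acetyl member the transition state is s-cis, with the oxygen O3 on the same side of its bond to C6 as the double bond C6-N7.

Begin with C6-C2, the new bond at the atom that carries the varied group. The two members are about the same in the mean share of their change in bond order that the two forming bonds have made, the share of its change in bond order that C6-C2 has made and the synchronicity, all at the transition state. The other new bond is C1-C4, made at the methylene end. The share of its change in bond order that C1-C4 has made at the transition state of the methyl member, 15%, is smaller than that at the transition state of the acetyl member, 23%. Within each member, the two new bonds can also be set against each other: at the transition state of the methyl member, C6-C2 and C1-C4 are about equally far along, and C1-C4 and C6-C2 are about equally far along at the transition state of the acetyl member.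

The step ends in the closed ring, and there the reaction energy in electronic energy between the separate, relaxed molecules of the two sides at ωB97M-V/def2-TZVP//B3LYP-D3(BJ)/def2-SVP in the gas phase for the methyl member, -93.7 kcal/mol, is lower than that for the acetyl member, -76.2 kcal/mol. To finish, take the barriers once more with the energies of the geometry step: the barrier in electronic energy above the separated molecules at B3LYP-D3(BJ)/def2-SVP in the gas phase for the acetyl member, 2.0 kcal/mol, is higher than that for the methyl member, -2.0 kcal/mol.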